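On the left of `C[N+:5](C)([CH2:6][CH3:4])[CH-:7][c:2]1ccc(Cl)cc1>>[CH2:4]=[CH2:6].C[N:5](C)[CH2:7][c:2]1ccc(Cl)cc1`, N5 bears an ethyl group and the negatively charged carbon C7, and C7 bears a chlorophenyl ring at C2. The step drawn here, read from left to right, is an alpha',beta elimination of a free ammonium ylide over five centres, the ylide carbon taking the beta hydrogen, giving an alkene and a tertiary amine.

The reactant is one neutral molecule, `[CH3:4][CH2:6][N+:5](C)(C)[CH-:7][c:2]1ccc(Cl)cc1`, with a formal positive charge on N5 and a formal negative charge on the neighbouring C7. C7 carries one hydrogen as drawn. The ethyl group consists of the methylene carbon C6, bonded to N5, and the methyl end C4, and H4 is one of the three hydrogens on C4. The chlorine stands para to C2 on the ring. The chain from C7 through N5, C6 and C4 to H4 holds the five centres of the class name.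

The product side has two molecules. One is ethene, `[CH2:4]=[CH2:6]`, built from C4 and C6. The other is the tertiary amine, `C[N:5](C)[CH2:7][c:2]1ccc(Cl)cc1`, which holds N5, C7 and the ring. Two bonds are lost: H4-C4 breaks and C6-N5 breaks. One bond is new: H4-C7 forms, which gives C7 two hydrogens. C4-C6 rises to a double bond, and C4 is left with two hydrogens. In the amine, neither N5 nor C7 carries a formal charge, and N5 has three bonds.

The class is one in which one molecule becomes two; geometries, harmonic frequencies and energies are all computed at B3LYP-D3(BJ)/def2-SVP in the gas phase; a reaction energy here is the product side's energy less the reactant side's, taken between the separate, relaxed molecules of the two sides; free energies are for ideal gases at 298.15 K, each species at 1 atm. A correction of -14.9 kcal/mol leads from this step's reaction energy of -26.5 kcal/mol in electronic energy to -41.4 kcal/mol in free energy. One molecule ends as two, so vibration has turned into free motion: the entropy term alone comes to -12.2 kcal/mol; beside the entropy term stands -2.7 kcal/mol of zero-point energy and thermal enthalpy. Class aside, over 8,144 computed steps in which one molecule becomes two, none larger than 24 non-hydrogen atoms, -15.1 kcal/mol is the median correction, and from -17.1 kcal/mol to -13.3 kcal/mol lie four in five; a step of an unknown class can go by this: take 15.1 kcal/mol off its electronic reaction energy, give or take 2.0 kcal/mol. That margin comes from the steps counted, most of which lose a small molecule, and does not hold for every class: many steps that split a molecule take off about 18 kcal/mol. Counting this class alone, 34 steps give a median correction of -14.8 kcal/mol, four in five between -15.4 kcal/mol and -14.6 kcal/mol; this step's own correction lies inside that range. For a further step of the class: take 14.8 kcal/mol off its electronic reaction energy to obtain the one in free energy; margin 0.6 kcal/mol, that range's farthest reach from its median; such a margin covers the correction alone and says nothing of how accurate either reaction energy is. The coarser rule, worked on this step, gives -41.6 kcal/mol where the calculation has -41.4 kcal/mol: 0.2 kcal/mol apart, inside the coarser rule's margin of 2.0 kcal/mol. The class's rule, worked likewise: -26.5 kcal/mol less 14.8 kcal/mol gives -41.3 kcal/mol, 0.1 kcal/mol from the computed -41.4 kcal/mol, inside the class's margin of 0.6 kcal/mol; of the two the class's rule lands nearer.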